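`C=C/[CH:4]=[N+:1](/C)[O-:7].C[C:9](C=O)=[CH2:2]>>C=C[C@H:4]1[N:1](C)[O:7][C@@:9](C)(C=O)[CH2:2]1`

`CC/[CH:4]=[N+:1](/C)[O-:7].C[C:9](C=O)=[CH2:2]>>CC[C@H:4]1[N:1](C)[O:7][C@@:9](C)(C=O)[CH2:2]1`

As drawn, from left to right, either reaction is a 1,3-dipolar cycloaddition of a nitrone to an alkene.

The alkene is the same in the vinyl member and in the ethyl member: its end carbon C2 is a bare methylene, and its inner carbon C9 carries a methyl group and a formyl group. The core of the nitrone is the same as well. C4 is double-bonded to N1, and N1 carries a methyl group and O7, with a formal positive charge on N1 and a formal negative charge on O7.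

Both reactions make the same two new bonds: C4-C2 forms and O7-C9 forms. As drawn, no bond breaks outright. C4-N1 drops to a single bond, and C2-C9 drops to a single bond.

One group is changed, and it sits on C4, an atom that takes part directly in a new bond. The vinyl member has a vinyl group there, and the ethyl member has an ethyl group. The carbon-carbon double bond of the vinyl group is untouched in the drawing and is still there in the product.

Each product is an uncharged five-membered ring of C4, N1, O7, C9 and C2. The ring keeps the methyl group on N1, the methyl and formyl groups on C9, and the vinyl or ethyl group on C4.

Both members' barriers are counted from the separated molecules; all barriers here are electronic energies in the gas phase; one set of geometries, from B3LYP-D3(BJ)/def2-SVP, serves both levels; a gap is called only where it is larger than 1.0 kcal/mol. The members are compared by their exo transition states, and the endo ones are left out.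

The barriers at B3LYP-D3(BJ)/def2-SVP are 10.7 kcal/mol for the vinyl member and 6.6 kcal/mol for the ethyl member: the ethyl member has the lower barrier, by 4.1 kcal/mol.

At B3LYP-D3(BJ)/def2-TZVP the barrier is 17.1 kcal/mol for the vinyl member and 13.3 kcal/mol for the ethyl member; between the two lies a gap of 3.8 kcal/mol, the ethyl member being the lower.

Going from B3LYP-D3(BJ)/def2-SVP to B3LYP-D3(BJ)/def2-TZVP, the barrier of the vinyl member moves by +6.4 kcal/mol, that of the ethyl member by +6.7 kcal/mol: the gap (the ethyl member's barrier less the vinyl member's) goes from -4.1 kcal/mol to -3.8 kcal/mol and so moves by 0.3 kcal/mol.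

Among 348 counted pairs that 443 reactions of the class form, 5.6 kcal/mol is the median size of a barrier's move and 0.5 kcal/mol that of a gap's; eight of ten gaps move by 1.0 kcal/mol or less; where the gap is called at B3LYP-D3(BJ)/def2-SVP, in 252 pairs, the order holds at B3LYP-D3(BJ)/def2-TZVP in 223, turns in 2 and is too close to call in 27; this pair is among those counted.

Where a further pair of the class comes in, carry the gap over from B3LYP-D3(BJ)/def2-SVP to B3LYP-D3(BJ)/def2-TZVP unchanged and allow 1.0 kcal/mol, which covers eight cases of ten; a single barrier is another matter: its median move, 5.6 kcal/mol, is at least twice the gap's, 0.5 kcal/mol; none of these numbers says how accurate either level is.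

This pair's own move of the gap, 0.3 kcal/mol, lies within the 1.0 kcal/mol that covers eight cases of ten; the ethyl member has the lower barrier at B3LYP-D3(BJ)/def2-SVP and at B3LYP-D3(BJ)/def2-TZVP alike: the order holds.

How often such an estimate holds was counted on some computed cases of the class; for further cases it may hold less often.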